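Our forecaster saw the drawn structures, the list of bonds that change, the level and the medium, and it saw no number from the calculation. Let us put on the board what it had in front of it: `C[C@]1([N+](=O)[O-])C[C@:1]2(C)[N:8]=[N:3][C@H:5]1[N:7]=[N:4]2>>C[C@]1([N+](=O)[O-])C[C:1](C)=[N:8][N:3]=[CH:5]1.[N:7]#[N:4]`. The step drawn here, read from left to right, is a retro-Diels-Alder loss of dinitrogen from the bicyclic adduct of an azine and an alkene.

What can anyone read from the drawing alone? On the left, C1 carries a methyl group and C5 carries a hydrogen. These two carbons are joined by three bridges of two atoms each: N8 and N3 make one, N4 and N7 make another, and a methylene with the neighbouring quaternary carbon makes the third. That quaternary carbon bears a methyl group and a nitro group and is bonded directly to C5, while the methylene is bonded to C1. On the right, C1-N4 and N7-C5 break, and N4 and N7 leave as dinitrogen. C1-N8 and C5-N3 rise to double bonds, and N3-N8 drops to a single bond. Each bridgehead carbon thus loses one nitrogen neighbour and keeps the other. What stays behind is a six-membered ring made of C1, N8, N3, C5, the quaternary carbon and the methylene. The methyl groups and the nitro group stand on the same carbons on both sides.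

From there the forecaster went on to the energy and the geometry. The forecaster reasoned that the driving force would be very large, with a strong triple bond created in dinitrogen and the bicycle opened. It concluded that the transition state should be early. It expected both breaking bonds to be stretched only moderately at that point. The forecaster reasoned that the methyl group on C1 would make C1-N4 easier to lengthen. It expected C5, with its hydrogen and its nitro-bearing neighbour, to give N7-C5 no such help. The forecaster expected C1-N4 to be the longer of the two. For the height of the barrier, the forecaster judged that this loss of dinitrogen should be easier than that from a plain bicyclic azo compound, with a conjugated ring as the product.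

Now we turn to the calculation. Before we write any energy on the board, what follows is electronic energy at ωB97X-D/def2-TZVP on geometries from B3LYP-D3(BJ)/def2-SVP in the gas phase wherever nothing else is named, with each barrier counted from the reactant at its lowest located minimum. Across the whole step we have a reaction energy of -38.0 kcal/mol in electronic energy between the separate, relaxed molecules of the two sides at ωB97X-D/def2-TZVP//B3LYP-D3(BJ)/def2-SVP in the gas phase. For the climb the calculation gives a barrier of 11.6 kcal/mol in electronic energy above the reactant at its lowest located minimum at ωB97X-D/def2-TZVP//B3LYP-D3(BJ)/def2-SVP in the gas phase. The blind forecast of 27.0 kcal/mol for the barrier in electronic energy above the reactant at its lowest located minimum at ωB97X-D/def2-TZVP//B3LYP-D3(BJ)/def2-SVP in the gas phase came out 15.4 kcal/mol too high.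

Next comes the saddle point itself, which has a single imaginary frequency of 518i cm-1. We begin at the methyl-bearing bridgehead, where we write down a C1-N4 distance of 1.49 Å at the reactant end of the path, and then a C1-N4 distance of 1.82 Å at the transition state. The forecast of 2.18 Å for C1-N4 came out 0.36 Å too long. On the other side of the bicycle, the optimised structures have an N7-C5 distance of 1.48 Å at the reactant end of the path, and then an N7-C5 distance of 1.79 Å at the transition state. The forecast of 2.10 Å for N7-C5 came out 0.31 Å too long. Setting the two side by side, C1-N4 at the transition state, 1.82 Å, and N7-C5, 1.79 Å, are about the same.

For the electrons we need one convention on the board: the charges are IAO charges and the bond orders are of Wiberg's kind, in the IAO basis, at B3LYP-D3(BJ)/def2-SVP. The two breaking bonds stand at a C1-N4 bond order of 0.55 at the transition state and an N7-C5 bond order of 0.59. In the ring that stays we write a C1-N8 bond order of 1.25, a C5-N3 bond order of 1.27 and an N3-N8 bond order of 1.55. The departing pair of nitrogens has an N4-N7 bond order of 2.34. One of those two atoms carries a charge of -0.10 e on N4 at the reactant end of the path, and then a charge of -0.05 e on N4 at the transition state. Its partner carries a charge of -0.11 e on N7 at the reactant end of the path, and then a charge of -0.04 e on N7 at the transition state.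

What does the motion over the saddle point look like? The path runs in one stage, and along the path C1-N4 and N7-C5 change together. Of the stretching of the two breaking bonds in the imaginary mode, C1-N4 makes up 50%.

One question remains on the board: where does the saddle point stand on the way from the reactant to the products? C1-N4 has covered 42% of the way to its product bond order at the transition state, and N7-C5 has covered 40% of the way to its product bond order. On average the two breaking bonds stand at 41% of their change in bond order. The blind forecast that the transition state would be early does not hold: this is a central transition state.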